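Two bonds have to break in `CS[C:7]1=[CH:2][C@@H:5]2[O:1][C:10](=O)[C@@:3]1(Cl)[CH:11]=[CH:9]2>>O=[C:10]=[O:1].CS[c:7]1[c:3](Cl)[cH:11][cH:9][cH:5][cH:2]1`, C3-C10 and C5-O1, and the drawing marks none that forms. The step drawn here, read from left to right, is a retro-Diels-Alder loss of carbon dioxide from the bicyclic adduct of a 2-pyrone and an alkyne. O1 and C10 leave as carbon dioxide, and the six atoms C3, C7, C2, C5, C9 and C11 stay behind as a benzene ring with chlorine on C3 and the methylthio group on C7. That much the structures tell. They leave open what anyone asking for "the barrier" has to settle: how high is the saddle point between the two ends, what kind of energy measures that height, and from which point is it counted? Each number needs those answers attached, so the convention comes ahead of it. Barriers are counted from the reactant at its lowest located minimum; unless something else is named they are given in electronic energy, in the gas phase, at ωB97M-V/def2-TZVP//B3LYP-D3(BJ)/def2-SVP. On that footing the saddle point stands at a 17.5 kcal/mol barrier in electronic energy above the reactant at its lowest located minimum at ωB97M-V/def2-TZVP//B3LYP-D3(BJ)/def2-SVP in the gas phase.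

That is a bare electronic height, and a sceptic asks what the vibrations of the molecule do to it. With zero-point energy included, the calculation has a 15.9 kcal/mol barrier in electronic energy with zero-point energy above the reactant at its lowest located minimum at ωB97M-V/def2-TZVP//B3LYP-D3(BJ)/def2-SVP in the gas phase. The same move has a figure of its own at the level of the geometries: going from electronic energy to electronic energy with zero-point energy at B3LYP-D3(BJ)/def2-SVP in the gas phase lowers the barrier, counted from the reactant at its lowest located minimum, by 1.6 kcal/mol. Next comes enthalpy, where the saddle point stands at a 16.0 kcal/mol barrier in enthalpy above the reactant at its lowest located minimum at ωB97M-V/def2-TZVP//B3LYP-D3(BJ)/def2-SVP in the gas phase. What of free energy? With harmonic vibrations throughout, the computed value is a 15.7 kcal/mol barrier in free energy (harmonic, 1 atm) above the reactant at its lowest located minimum at ωB97M-V/def2-TZVP//B3LYP-D3(BJ)/def2-SVP in the gas phase. Every low mode counts as harmonic in that figure, so the next thing to ask is how those modes are treated. Treated the other way, the low modes give a 15.8 kcal/mol barrier in free energy (low modes after Grimme, 1 atm) above the reactant at its lowest located minimum at ωB97M-V/def2-TZVP//B3LYP-D3(BJ)/def2-SVP in the gas phase.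

Which standard state is in force? A standard state names the concentration or pressure to which a free energy refers, and for dissolved species that reference is a fixed concentration in place of a fixed gas pressure. At that reference the harmonic treatment gives a 15.7 kcal/mol barrier in free energy (harmonic, 1 M) above the reactant at its lowest located minimum at ωB97M-V/def2-TZVP//B3LYP-D3(BJ)/def2-SVP in the gas phase. With the low modes treated the other way, the figure is a 15.8 kcal/mol barrier in free energy (low modes after Grimme, 1 M) above the reactant at its lowest located minimum at ωB97M-V/def2-TZVP//B3LYP-D3(BJ)/def2-SVP in the gas phase.

From where does the count start? A single molecule stands on the left of the arrow, so one reactant carries the zero. The path itself starts from a minimum of its own, and from there the calculation has a 17.5 kcal/mol barrier in electronic energy above the minimum at the reactant end of the path at ωB97M-V/def2-TZVP//B3LYP-D3(BJ)/def2-SVP in the gas phase.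

Where does the step lead? The step has a reaction energy in electronic energy between the minima at the two ends of the path at B3LYP-D3(BJ)/def2-SVP in the gas phase that comes to -55.9 kcal/mol. The path ends with a reaction energy in electronic energy between the minima at the two ends of the path at ωB97M-V/def2-TZVP//B3LYP-D3(BJ)/def2-SVP in the gas phase that comes to -50.2 kcal/mol.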